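`OC[C:7]1(CO)[O:1][CH2:6]1`

Student: How high is the barrier for this epoxide opening, and how far does the number move when the level of theory changes?

Tutor: Let us begin with the bonds. C6-H6 breaks, C7-C6 breaks, and C7-H6 forms. You can read all three off the labelled reaction, `OC[C:7]1(CO)[O:1][CH2:6]1>>OC[CH:7](CO)[O+:1]=[CH-:6]`. In the reactant `OC[C:7]1(CO)[CH2:6][O:1]1`, C7 carries two hydroxymethyl groups and is joined to both O1 and C6. C6 is the methylene carbon of the oxirane, and H6 is one of its hydrogens. In the product `[CH-:6]=[O+:1][CH:7](CO)CO`, the former H6 stands on C7, and C7 is joined to C6 only by way of O1. O1 is drawn with a formal positive charge and C6 with a formal negative one, and the bond between them is drawn double. So the hydrogen moves from one carbon to its neighbour in the same step in which the link between these two carbons is given up. At the saddle point the reacting atoms form a ring of three atoms.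

Now for what is open. How high is the climb to that saddle point? What does each of the other levels give for it? By how much does the number move against the level at which the structures were optimised? And what does the dispersion term do?

Before any number, the convention: barriers are counted from the minimum at the reactant end of the path; unless something else is named they are given in electronic energy, in the gas phase, at B3LYP-D3(BJ)/def2-SVP.

The other levels are single points on those same optimised structures. The barriers come next, one functional after another: on the geometries optimised at B3LYP-D3(BJ)/def2-SVP, the saddle point's and those of the minima on both sides, the barrier in electronic energy above the minimum at the reactant end of the path in the gas phase comes to 83.8 kcal/mol at B3LYP/def2-SVP, 82.1 kcal/mol at M06-2X/def2-TZVP, 80.6 kcal/mol at ωB97M-V/def2-TZVP and 83.3 kcal/mol at B3LYP-D3(BJ)/def2-SVP.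

The reaction energies deserve a paragraph of their own. For the geometry's own level the calculation gives a reaction energy of 51.0 kcal/mol in electronic energy between the minima at the two ends of the path at B3LYP-D3(BJ)/def2-SVP in the gas phase. With the dispersion term left out it gives a reaction energy of 50.9 kcal/mol in electronic energy between the minima at the two ends of the path at B3LYP/def2-SVP//B3LYP-D3(BJ)/def2-SVP in the gas phase. The next functional yields a reaction energy of 52.0 kcal/mol in electronic energy between the minima at the two ends of the path at M06-2X/def2-TZVP//B3LYP-D3(BJ)/def2-SVP in the gas phase. The remaining one yields a reaction energy of 49.4 kcal/mol in electronic energy between the minima at the two ends of the path at ωB97M-V/def2-TZVP//B3LYP-D3(BJ)/def2-SVP in the gas phase.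

Now the shifts of the barrier, in the same order of levels. As for the dispersion term, at B3LYP-D3(BJ)/def2-SVP, in electronic energy, the D3(BJ) dispersion term moves the barrier, counted from the minimum at the reactant end of the path, by 0.4 kcal/mol, which counts as about the same. For the next functional, the calculation finds that going from B3LYP-D3(BJ)/def2-SVP to M06-2X/def2-TZVP//B3LYP-D3(BJ)/def2-SVP, in electronic energy in the gas phase, lowers the barrier, counted from the minimum at the reactant end of the path, by 1.3 kcal/mol. For the remaining functional, it finds that going from B3LYP-D3(BJ)/def2-SVP to ωB97M-V/def2-TZVP//B3LYP-D3(BJ)/def2-SVP, in electronic energy in the gas phase, lowers the barrier, counted from the minimum at the reactant end of the path, by 2.7 kcal/mol.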